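`COCS(=O)(=O)[N:2]=[S@:5](C)[C:4](C)(C)[CH3:8]`

Sulfur S5 of `COCS(=O)(=O)[N:2]=[S@:5](C)[C:4](C)(C)[CH3:8]` carries a methyl group and a tert-butyl group, bound through C4, and its neighbour N2 carries a sulfonyl group whose sulfur bears a methoxymethyl group. The reaction as drawn is `COCS(=O)(=O)[N:2]=[S@:5](C)[C:4](C)(C)[CH3:8]>>COCS(=O)(=O)[NH:2][S:5]C.C[C:4](C)=[CH2:8]`. As drawn, from left to right, this step is a syn elimination of a sulfilimine over five centres, the nitrogen taking the beta hydrogen, giving an alkene and a sulfenamide. H8 is bonded to C8, one of the three methyl carbons of the tert-butyl group, and C8 is bonded to C4, the carbon attached to S5. H8 passes from C8 to N2: the H8-C8 bond breaks and the H8-N2 bond forms. The C4-S5 bond breaks in the same step, and C8-C4 rises to a double bond. In the alkene `[CH2:8]=[C:4](C)C`, C4 bears two methyl groups and C8 is the methylene end. In the sulfenamide `COCS(=O)(=O)[NH:2][S:5]C`, N2 bears the former H8, and S5 has two neighbours, N2 and its methyl carbon. The nitrogen-sulfur bond is drawn double in the reactant and single in this product. S5 is drawn as a stereocentre in the reactant alone. A solvent model enters by single points alone, on the geometries optimised in the gas phase; all barriers rest on electronic energies from B3LYP-D3(BJ)/def2-SVP; barriers are heights above the reactant at its lowest located minimum. In the gas phase this step's barrier is 19.4 kcal/mol; in a conductor-like polarizable continuum model of toluene it is 20.3 kcal/mol: the change of medium shifts the barrier by +0.9 kcal/mol. Looking at all 75 counted steps of this class, the median shift of the barrier is +1.7 kcal/mol; eight of ten lie between +0.7 kcal/mol and +2.5 kcal/mol; this step is one of the counted; it lies within that span. When a further step of the class is taken up, add 1.7 kcal/mol to the value in the gas phase, and the result estimates that step's barrier in the conductor-like model of toluene, plus or minus 1.0 kcal/mol (so far does the span reach from its median); the margin tells how well the one medium's barrier can stand in for the other's, nothing on the continuum model's accuracy; more than half of the median shift is margin here (1.0 kcal/mol of 1.7 kcal/mol): the direction carries to a further step, the size much less so. For the step at hand, 19.4 kcal/mol plus 1.7 kcal/mol gives 21.1 kcal/mol, while the conductor-like model of toluene gives 20.3 kcal/mol, and that leaves 0.8 kcal/mol, inside the margin; with nothing added the gap would be 0.9 kcal/mol. This step's gas-phase barrier is better taken from ωB97M-V/def2-TZVP, which on the same geometries gives 32.3 kcal/mol.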